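The forecaster thought first of the carbonyl group in the aldehyde. I write the step down before anything else: `C/[CH:6]=[CH:5]/[CH:7]=[CH2:4].Clc1ccc(C[CH:9]=[O:2])cc1>>C[C@@H:6]1[CH:5]=[CH:7][CH2:4][C@@H:9](Cc2ccc(Cl)cc2)[O:2]1`. As drawn, from left to right, this step is a hetero-Diels-Alder reaction of a diene with a heterodienophile. Partner A is `[CH2:4]=[CH:7]/[CH:5]=[CH:6]/C`, which bears C4, C5, C6 and C7, and partner B is `[O:2]=[CH:9]Cc1ccc(Cl)cc1`, which bears O2 and C9.

Now I read the drawing, one atom at a time. C4 is the bare methylene end of the chain. C6 is the other end, and it carries the methyl group. C9 is the aldehyde carbon. It carries the methylene arm that leads to the chlorinated benzene ring. O2 is double bonded to C9. Two bonds form: C4-C9 and C6-O2. The ring that closes has six members: O2, C6, C5, C7, C4 and C9. C7-C5 rises to a double bond. C4-C7 drops to a single bond. C5-C6 drops to a single bond. C9-O2 drops to a single bond. I commit to that drawing and go back to the forecaster's line of thought.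

The forecaster reasoned that the aldehyde carried no activating group and that no acid was there to polarise the carbonyl. It expected a barrier above that of an all-carbon reaction with an activated partner. It expected dispersion between the aryl ring and the diene to take something off. I keep its figure back until the calculated one stands beside it.

Next come the two new bonds. The forecaster reasoned that C9 was the electrophilic site and that O2 was the nucleophilic one. It reasoned that C4 was electron-rich and free of substituents, so the carbon-carbon bond should lead. The forecaster thought the methyl group on C6 would stabilise positive charge at that end, while the carbon-oxygen bond should lag. C4-C9 should be the shorter distance at the saddle point, and C6-O2 should be the longer one. The forecaster pictured one bond well developed and the other still lagging. The forecaster concluded that the saddle point would stand in the middle of the path.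

I turn to the calculation now, and I take geometry before energy. The calculated path is the exo one, and at its saddle point the reacting atoms form a ring of six atoms. The path runs in one stage.

The optimised saddle point has C4-C9 measuring 2.02 Å at the transition state. The forecast of 2.05 Å for C4-C9 came out 0.03 Å too long, which counts as a hit. Across the ring I read C6-O2 measuring 2.08 Å. The forecast of 2.45 Å for C6-O2 came out 0.37 Å too long. In the finished ring the calculation has C4-C9 measuring 1.53 Å at the product end of the path and C6-O2 measuring 1.42 Å.

Lengths are one gauge, and I want a second. By bond order is meant the Wiberg bond order in the IAO basis, by charge the IAO charge, at B3LYP-D3(BJ)/def2-SVP. The forming bonds come to a C4-C9 bond order of 0.49 at the transition state and a C6-O2 bond order of 0.31. C4-C9 stands at 49% of its change in bond order, and C6-O2 stands at 33% of its change in bond order. The two forming bonds have made 41% of their change in bond order on average. The blind forecast that the transition state would be central holds: the saddle point is central.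

I go around the rest of the ring. The saddle point shows a C7-C5 bond order of 1.43 at the transition state, a C4-C7 bond order of 1.40 and a C5-C6 bond order of 1.44. The carbonyl bond stands at a C9-O2 bond order of 1.44.

Charge comes next, counted per partner. Partner A has given up 0.24 e of charge at the transition state, and partner B has taken up 0.24 e of charge at the transition state. Then I compare the frontier orbitals across the pair. The gap from the HOMO of partner B to the LUMO of partner A at B3LYP-D3(BJ)/def2-SVP, 5.9 eV, is larger than the gap from the HOMO of partner A to the LUMO of partner B at B3LYP-D3(BJ)/def2-SVP, 5.3 eV.

Energy is what I still need. Energies are given in electronic energy at B3LYP-D3(BJ)/def2-TZVP//B3LYP-D3(BJ)/def2-SVP in the gas phase and a barrier is counted from the separated molecules, unless something else is named. Each partner pays a price for taking up its saddle-point shape: the electronic distortion energy of partner B at B3LYP-D3(BJ)/def2-SVP in the gas phase, 15.3 kcal/mol, is smaller than that of partner A, 26.1 kcal/mol. I set that price beside the attraction between the two. The 26.1 kcal/mol of electronic energy to distort partner A, the 15.3 kcal/mol of electronic energy to distort partner B and the electronic interaction energy of -26.1 kcal/mol between them add up to the barrier of 15.3 kcal/mol in electronic energy above the separated molecules at B3LYP-D3(BJ)/def2-SVP in the gas phase.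

From the two relaxed partners to the ring, the calculation gives a reaction energy of -21.2 kcal/mol at B3LYP-D3(BJ)/def2-TZVP//B3LYP-D3(BJ)/def2-SVP in the gas phase, in electronic energy, between the separate, relaxed molecules of the two sides.

Now I come to the height of the climb. With the saddle point and the minima on both sides kept as optimised at B3LYP-D3(BJ)/def2-SVP, the barrier in electronic energy above the separated molecules in the gas phase comes to 15.3 kcal/mol at B3LYP-D3(BJ)/def2-SVP, 14.3 kcal/mol at B3LYP-D3(BJ)/6-31G(d), 17.5 kcal/mol at M06-2X/6-31G(d), 22.1 kcal/mol at ωB97X-D/def2-TZVP and 19.3 kcal/mol at B3LYP-D3(BJ)/def2-TZVP. The blind forecast of 26.0 kcal/mol for the barrier in electronic energy above the separated molecules at B3LYP-D3(BJ)/def2-TZVP//B3LYP-D3(BJ)/def2-SVP in the gas phase came out 6.7 kcal/mol too high. With the geometries unchanged, a better level, ωB97M-V/def2-TZVP, gives this step a barrier of 20.8 kcal/mol and a reaction energy of -29.4 kcal/mol.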